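What does it cost this aryl radical to close its ring? Here is the step as drawn: `N#Cc1ccc(C(=O)N(c2[c:8]c(c(cc2)F)[C@]2(C)C3(CC3)S(=O)(N(C(=N2)N)C)=O)C[CH:5]=[CH2:7])nc1>>c1([c:8]2[CH2:7][CH:5]CN(C(=O)c3ncc(cc3)C#N)c2ccc1F)[C@]1(C)C2(S(N(C(N)=N1)C)(=O)=O)CC2`. The step is an attack of an aryl radical on an allyl group that makes a six-membered ring.

Begin with the drawing. In the reactant, C8 is the aromatic carbon with the unpaired electron. One of its ring neighbours bears the amide nitrogen, and the other bears the quaternary carbon of the sulfur-containing ring. The fluorine stands on the aromatic carbon next to that second neighbour. Besides the aromatic ring, the amide nitrogen carries two groups: the acyl group of a cyanopyridine and the allyl group. The double bond of the allyl group is C7-C5, with C7 as its terminal methylene carbon.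

One bond forms, C7-C8. None breaks as drawn. C7-C5 becomes single, and in the product the unpaired electron sits on C5.

Two questions are open. How close are C7 and C8 in the transition structure? And how stretched is the double bond there?

The alkene of the reactant shows C7-C5 of length 1.32 Å at the path's start. The calculation places C7-C8 measuring 2.32 Å in the transition structure, alongside C7-C5 measuring 1.34 Å in the transition structure. The new ring carries C7-C8 measuring 1.52 Å at the end of the path, with C7-C5 of length 1.49 Å at the product end of the path.

Now the energies. For these, numbers mean gas-phase electronic energy, counted from the starting minimum. Behind the geometries and energies stands OrbMol v2 (a neural network potential).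

How high is the climb to that transition state? The ring closure faces a 5.9 kcal/mol barrier. And where does the step finish? The calculation assigns it a reaction energy that comes to -32.0 kcal/mol from start to end of the path. The barrier is that of a single initial conformer. The potential imitates ωB97M-V/def2-TZVPD.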